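Start from the drawing alone: `N#Cc1cccc[c:1]1-[c:6]1[n:8][o:3][c:9](=O)[o:4]1>>N#Cc1cccc[c:1]1[N:8]=[C:6]=[O:4].O=[C:9]=[O:3]`. What sits on the reacting atoms? The reactant holds a five-membered ring of three heteroatoms and two carbons. C6 is bonded to C1, N8 and O4, and N8 is bonded to O3. C9 carries a carbonyl oxygen and stands between O3 and O4. C1 belongs to a benzene ring, and the ring carbon next to C1 bears the cyano group. The drawing also fixes the bookkeeping: C1-N8 forms, while C1-C6, N8-O3 and C9-O4 break. In the products O3 stands on C9 and O4 on C6.

The step drawn here, read from left to right, is a loss of carbon dioxide from a dioxazolone to an isocyanate (the Lossen type).

The forecaster judged N8-O3 to be the weak link of the ring. The forecaster reasoned that loss of carbon dioxide would leave a nitrogen with an electron-poor sextet, and it expected C1 then to slide from C6 to N8. The forecaster expected the ring opening to govern the barrier, and it thought the cyano group would add a small increment. N8-O3 was expected to change earlier than C1-C6. The forecaster pictured a path in two stages through one saddle, and it expected that saddle to sit roughly midway between reactant and product.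

All of this still needs testing. Now to the calculation: the level is B3LYP-D3(BJ)/def2-SVP in the gas phase, the energies are given in electronic energy and a barrier is counted from the minimum at the reactant end of the path, unless something else is named. Bond orders are Wiberg bond orders in the IAO basis.

Take C9-O4 and N8-O3: how long are they, and how far is C1 from N8? 25% of the way along the stretch of the path in which the bonds change, the electronic energy at B3LYP-D3(BJ)/def2-SVP in the gas phase lies 35.9 kcal/mol above the minimum at the reactant end of the path; C1-N8 measures 2.27 Å (bond order 0.06), C1-C6 measures 1.52 Å (0.91), N8-O3 measures 1.72 Å (0.64), C9-O4 measures 1.99 Å (0.35).

Where, then, is the saddle? The transition state is reached at 36% of the stretch of the path in which the bonds change.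

And how high is it? The climb comes out as a barrier of 42.2 kcal/mol at ωB97M-V/def2-TZVP//B3LYP-D3(BJ)/def2-SVP in the gas phase, in electronic energy, above the minimum at the reactant end of the path. Next to it stands a barrier of 40.2 kcal/mol at B3LYP-D3(BJ)/def2-SVP in the gas phase, in electronic energy, above the minimum at the reactant end of the path. The blind forecast of 35.0 kcal/mol for the barrier in electronic energy above the minimum at the reactant end of the path at B3LYP-D3(BJ)/def2-SVP in the gas phase proved 5.2 kcal/mol too low.

The blind forecast that the transition state would be central holds: early or late is judged here by the bond orders: on average the four forming and breaking bonds have come 45% of their way at the transition state (early under 40%, late over 60%), which makes it central; the place on the way, in per cent of the stretch, is a second measure.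

Do the bonds change together or one after the other? The blind forecast that N8-O3 would change before C1-C6 along the path holds: along the path N8-O3 changes before C1-C6.

What of C9-O4 against C1-N8? Along the path C1-N8 lags behind C9-O4.

On the shape of the path, the blind forecast that the path would run in two stages does not hold: the path has a single stage.

What is left of C1-C6, and how short has C1-N8 become, at the last point of the stretch? 100% of the way along the stretch of the path in which the bonds change, the electronic energy at B3LYP-D3(BJ)/def2-SVP in the gas phase lies 22.7 kcal/mol below the minimum at the reactant end of the path; C1-N8 measures 1.43 Å (bond order 0.95), C1-C6 measures 2.06 Å (0.07), N8-O3 measures 2.73 Å (0.00), C9-O4 measures 2.59 Å (0.01). The path goes on beyond the point at 100% of that stretch: the energy there is still 29.2 kcal/mol above the minimum at the product end of the path. The calculation gives a -51.9 kcal/mol reaction energy at B3LYP-D3(BJ)/def2-SVP in the gas phase, in electronic energy, between the minima at the two ends of the path.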